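The bonds to make and break stand in `COC(OC)[CH2:7][C:5][O:9]C>>COC(OC)/[CH:7]=[CH:5]/[O:9]C`: H7-C5 forms and H7-C7 breaks. The step drawn here, read from left to right, is a 1,2-shift of hydrogen in a singlet carbene. Let us read the left side of the board slowly. C5 has two neighbours, C7 and O9, and O9 carries a methyl group. C7 holds H7, a second hydrogen and the carbon with the two methoxy groups. On the right side the former H7 is bonded to C5, and C7-C5 rises to a double bond.

Now the open questions. How high is the saddle point between these two structures? What does the energy of the whole step come to? And how far do those numbers differ from one level to the next? The saddle point and the minima on both sides are optimised once, at B3LYP-D3(BJ)/def2-SVP, and every other level we meet here is a single point on those structures.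

The level is B3LYP-D3(BJ)/def2-SVP in the gas phase, the energies are given in electronic energy and a barrier is counted from the reactant at its lowest located minimum, unless something else is named. For the passage of H7 from C7 to C5, the calculation gives a barrier of 21.1 kcal/mol in electronic energy above the reactant at its lowest located minimum at B3LYP-D3(BJ)/def2-SVP in the gas phase. The whole step carries a reaction energy that comes to -49.4 kcal/mol in electronic energy between the reactant and the product, each at its lowest located minimum at B3LYP-D3(BJ)/def2-SVP in the gas phase.

We keep the basis set of the optimisation and write a second functional on the board, PBE0-D3(BJ)/def2-SVP. This single point brings a barrier of 18.7 kcal/mol in electronic energy above the reactant at its lowest located minimum at PBE0-D3(BJ)/def2-SVP//B3LYP-D3(BJ)/def2-SVP in the gas phase. For the whole step we now read a reaction energy that comes to -50.9 kcal/mol in electronic energy between the reactant and the product, each at its lowest located minimum at PBE0-D3(BJ)/def2-SVP//B3LYP-D3(BJ)/def2-SVP in the gas phase. How large is the shift? Set against B3LYP-D3(BJ)/def2-SVP, PBE0-D3(BJ)/def2-SVP//B3LYP-D3(BJ)/def2-SVP lowers the barrier, counted from the reactant at its lowest located minimum, by 2.4 kcal/mol; both barriers are in electronic energy in the gas phase.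

Two levels remain, each with a functional and a basis set of its own. Take the Minnesota entry on our list, which offers a barrier of 21.1 kcal/mol in electronic energy above the reactant at its lowest located minimum at M06-2X/6-311+G(d,p)//B3LYP-D3(BJ)/def2-SVP in the gas phase. Its value for the whole step is a reaction energy that comes to -48.4 kcal/mol in electronic energy between the reactant and the product, each at its lowest located minimum at M06-2X/6-311+G(d,p)//B3LYP-D3(BJ)/def2-SVP in the gas phase. We ask again for the shift. Set against B3LYP-D3(BJ)/def2-SVP, M06-2X/6-311+G(d,p)//B3LYP-D3(BJ)/def2-SVP moves the barrier, counted from the reactant at its lowest located minimum, by 0.0 kcal/mol: the two values count as about the same; both barriers are in electronic energy in the gas phase.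

One more single point goes on the board, and it brings a barrier of 20.9 kcal/mol in electronic energy above the reactant at its lowest located minimum at ωB97X-D/def2-TZVP//B3LYP-D3(BJ)/def2-SVP in the gas phase. Beside it we write a reaction energy that comes to -48.6 kcal/mol in electronic energy between the reactant and the product, each at its lowest located minimum at ωB97X-D/def2-TZVP//B3LYP-D3(BJ)/def2-SVP in the gas phase. That leaves one shift to enter. Set against B3LYP-D3(BJ)/def2-SVP, ωB97X-D/def2-TZVP//B3LYP-D3(BJ)/def2-SVP moves the barrier, counted from the reactant at its lowest located minimum, by 0.2 kcal/mol: the two values count as about the same; both barriers are in electronic energy in the gas phase.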